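Start with the ring in `CC(=O)c1ccc([C:2]2=[CH:5][C:6](=[O:9])[C:3](=[O:7])[N:10]2C)cc1`. It has five members: C2, C5, C6, C3 and N10. N10 carries a methyl group and is bonded to C2 and C3. C2 carries a phenyl ring with an acetyl group in the para position. C2 is drawn double to C5, and C5 bears the one hydrogen on the ring. C6 and C3 are two carbonyl carbons side by side, C6 with O9 and C3 with O7. C3 has N10 on one side and C6 on the other, and carries no other group beyond O7. The acetyl group on the phenyl ring is drawn alike on both sides of the arrow.

The step as drawn is `CC(=O)c1ccc([C:2]2=[CH:5][C:6](=[O:9])[C:3](=[O:7])[N:10]2C)cc1>>CC(=O)c1ccc(/[C:2]([CH:5]=[C:6]=[O:9])=[N:10]\C)cc1.[C-:3]#[O+:7]`. The step drawn here, read from left to right, is a loss of carbon monoxide from a pyrrole-2,3-dione to an imidoylketene.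

Set the two sides against each other. C3 and O7 leave the ring as one small molecule, `[C-:3]#[O+:7]`. For that, two bonds break, N10-C3 and C3-C6, and both of them end at C3. No new bond joins two atoms that were apart. What stays behind is the open chain `C/[N:10]=[C:2](/[CH:5]=[C:6]=[O:9])c1ccc(C(C)=O)cc1`, with the ring gone. In what follows, bond orders are Wiberg bond orders in the IAO basis. In that chain N10-C2 rises to a double bond, C5-C2 drops to a single bond and C6-C5 rises to a double bond, while in the carbon monoxide C3-O7 rises to a triple bond. The methyl group stays on N10, and the phenyl ring stays on C2. C5 keeps its hydrogen, and O9 stays on C6.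

The drawing alone leaves the energy of all this open. Energies are given in electronic energy at B3LYP-D3(BJ)/def2-SVP in the gas phase, unless something else is named, and a barrier is counted from the minimum at the reactant end of the path. Look at C3 and its bonds to N10 and C6: at 1% of the stretch of the path in which the bonds change the electronic energy at B3LYP-D3(BJ)/def2-SVP in the gas phase is 8.0 kcal/mol above the minimum at the reactant end of the path, with N10-C3 at 1.42 Å (bond order 1.08), C3-C6 at 1.70 Å (0.79). Keep watching the same two bonds at C3: at 51% of that stretch the energy is 44.9 kcal/mol, with N10-C3 at 2.02 Å (bond order 0.38), C3-C6 at 2.22 Å (0.29). At 51% of that stretch the path is not yet at its end: the energy there lies 7.2 kcal/mol above the minimum at the product end of the path. The step has a 37.7 kcal/mol reaction energy in electronic energy between the minima at the two ends of the path at B3LYP-D3(BJ)/def2-SVP in the gas phase.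

Where does the transition state lie? The transition state lies at 57% of the stretch of the path in which the bonds change. Judged by how far the bond changes have come, the transition state is late. Along the path the bonds change in one stage. How high does the climb go? The climb comes out as a barrier of 45.2 kcal/mol in electronic energy above the minimum at the reactant end of the path at B3LYP-D3(BJ)/def2-SVP in the gas phase. Beside it stands a barrier of 43.2 kcal/mol in electronic energy above the minimum at the reactant end of the path at ωB97M-V/def2-TZVP//B3LYP-D3(BJ)/def2-SVP in the gas phase. With the geometries unchanged, a better level, ωB97M-V/def2-TZVP, gives this step a reaction energy of +28.6 kcal/mol.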